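On seeing `[C@H]1(C)C[C@H](C2[C@@](C)(COC(=O)C)C(CCC=2[C@@]1(C)[C@H](C[C@@]([CH:5]=[CH2:7])(C)O)OC(=O)C)=O)OC(=O)C.[C:8](#[N+:9][O-:2])C1CCCCC1>>O[C@](C[C@H](OC(=O)C)[C@]1([C@H](C[C@@H](OC(=O)C)C2[C@@](C(=O)CCC1=2)(C)COC(C)=O)C)C)([C@H:5]1[CH2:7][C:8](=[N:9][O:2]1)C1CCCCC1)C`, the forecaster thought that both new bonds should form in one step at unequal rates. The forecaster judged the terminal C7 to be open to approach by the dipole carbon C8. C7-C8 should therefore be the shorter of the two new bonds at the transition state. The forecaster reasoned that the fully substituted carbinol carbon on C5 would keep O2 at a greater distance. C5-O2 should therefore be clearly the longer one.

The forecaster assumed an unactivated alkene with only a weak inductive pull from the neighbouring hydroxyl-bearing carbon. The cyclohexyl group on the dipole was thought to change little. The forecaster argued that the dipole would have to bend at C8 and at the nitrogen while the alkene pi bond was only partly engaged. That cost would set the intrinsic barrier for a small alkyl nitrile oxide with a simple terminal alkene. The forecaster expected dispersion contact between the cyclohexyl ring and the substrate to lower the electronic barrier counted from separated molecules. The hydroxyl group could also interact with the dipole oxygen, which would stabilise the transition state further. The forecaster judged that the quaternary carbinol carbon would oppose this only modestly, since the dipole's oxygen end was small. The forecaster saw the drawings, the changing bonds, the method and what was asked, but no number.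

In kind, the step is a cycloaddition of a nitrile oxide to a terminal alkene.

The substrate carries its vinyl group on a carbinol carbon that also bears a methyl group, and it holds three acetate groups and a ketone. C5 and C7 are the two vinyl carbons, and C8, N9 and O2 are the reacting atoms of the nitrile oxide, with the cyclohexyl ring on C8. Two bonds form, C7-C8 and C5-O2. C7-C5 drops to a single bond, and the C8-N9 bond drawn triple in the reactant is drawn double in the product. The new ring of the product has five atoms.

The neural network potential OrbMol v2 produced energies and coordinates. The potential imitates ωB97M-V/def2-TZVPD. A small network taught on related steps at the potential's target DFT level corrected both geometries and energies. Throughout, the scale is gas-phase electronic energy, from the isolated molecules. Overall this step has a reaction energy of -54.0 kcal/mol between the separated, relaxed molecules of the two sides. The climb to the transition state appears as a 7.3 kcal/mol barrier. The blind forecast of 11.0 kcal/mol for the barrier was 3.7 kcal/mol too high. The path began from a single starting conformer.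

Now the geometries. GFN2-xTB yielded charges and Wiberg bond orders. The product has C7-C8 of length 1.51 Å at the path's product end and a C5-O2 distance of 1.45 Å at the product end of the path. Among the bonds of the reactants, the saddle point has C7-C5 with a bond order of 1.70 in the transition structure, C8-N9 with a bond order of 2.12 and N9-O2 with a bond order of 1.33. The new carbon-carbon bond appears as C7-C8 with a bond order of 0.26 and a C7-C8 distance of 2.18 Å at the saddle. The guess of 2.21 Å for C7-C8 came out 0.03 Å too long. On the oxygen side stands C5-O2 with a bond order of 0.18, with C5-O2 of length 2.31 Å in the transition structure. The guess of 2.42 Å for C5-O2 was 0.11 Å too long. A hydrogen bond that is not drawn joins a hydroxyl hydrogen to O2 at all three points.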